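In the reaction `C[C@@H:2]1[C:9](=O)[NH:8][C@@H:3]1C>>C/[CH:2]=[CH:3]\C.O=[C:9]=[NH:8]`, a methyl group and a hydrogen sit on each of C2 and C3, a carbonyl oxygen sits on C9, and a hydrogen sits on N8: these are the groups on the four atoms of this step. What is called its class here: steps of two public data sets, computed anew, whose bonds form, break and change in order between the same elements and in the same pattern as this one's. The reactant `C[C@@H:2]1[C:9](=O)[NH:8][C@@H:3]1C` is a beta-lactam, a cyclic amide whose ring holds four atoms. Going round the ring, C2 is bonded to C9, C9 to N8, N8 to C3, and C3 back to C2. C9 is the carbonyl carbon of the amide and N8 its nitrogen, so C2 stands next to the carbonyl group and C3 next to the nitrogen. C2 and C3 are both stereocentres as drawn. The reactant is neutral, and no other molecule takes part: one molecule gives two. The bonds C2-C9 and C3-N8 break; they share no atom and lie across the ring from each other. The bonds C3-C2 and N8-C9, each single in the reactant, each rise to a double bond. At the saddle point the reacting atoms C2, C9, N8 and C3 form a ring of four atoms. The alkene `C/[CH:2]=[CH:3]\C` has the new double bond C3-C2, and it is drawn with its two methyl groups on the same side of that bond. The other product, isocyanic acid `[NH:8]=[C:9]=O`, has the new double bond N8-C9, and C9 now bears two double bonds, one to oxygen and one to N8. Both barriers are electronic energies in the gas phase, counted from the minimum at the reactant end of the path, on geometries from B3LYP-D3(BJ)/def2-SVP. At M06-2X/def2-TZVP this step's barrier is 51.8 kcal/mol, at ωB97M-V/def2-TZVP 51.8 kcal/mol: a move by 0.0 kcal/mol. The 85 steps of its class computed alike show +0.6 kcal/mol in the median for that change, eight of ten between -0.3 kcal/mol and +1.7 kcal/mol: this step lies inside that span. In eight of ten or more of these steps the class's median, added to the barrier at M06-2X/def2-TZVP, gave the barrier at ωB97M-V/def2-TZVP to within 1.1 kcal/mol: on a next step of the class computed alike allow for that much. This step's own sum, 52.4 kcal/mol, misses its barrier at ωB97M-V/def2-TZVP by 0.6 kcal/mol: within the allowance; with nothing added the two barriers lie 0.0 kcal/mol apart; this step is one of the 85 steps counted.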